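Which bonds have to be made and broken in the step `C/[N:1]=[CH:5]/[CH:6]=[C:2](/c1ccc(Cl)cc1)[O:3][C:7](C)=O>>C[N:1](/[CH:5]=[CH:6]\[C:2](c1ccc(Cl)cc1)=[O:3])[C:7](C)=O`, and what does each side of it hold?

The step drawn here, read from left to right, is a 1,5-shift of an acyl group from oxygen to nitrogen.

The bond to be made is N1-C7, and the bond to be broken is O3-C7. C7 is the carbonyl carbon of an acetyl group, which stands on O3 on the left side and on N1 on the right side. The left-hand molecule is an enol acetate and an imine in one chain: O3 is the ester oxygen at C2, C2 carries a para-chlorophenyl ring, and N1 bears a methyl group. From O3 the chain runs through the three carbons C2, C6 and C5 to N1, with double bonds at C6-C2 and N1-C5 and a single bond at C5-C6. The right-hand molecule is a tertiary amide and an aryl ketone in one chain: N1 bears the methyl group and the acetyl group, and O3 is the ketone oxygen at C2. At the oxygen end of the chain, C2-O3 rises to a double bond and C6-C2 drops to a single bond. At the nitrogen end, C5-C6 rises to a double bond and N1-C5 drops to a single bond. Each side is a single neutral molecule, built from the same atoms.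

Both reaction energies are differences between the reactant and the product, each at its lowest located minimum, product side less reactant side; throughout this class one molecule becomes another; geometries, harmonic frequencies and energies are all computed at B3LYP-D3(BJ)/def2-SVP in the gas phase; 298.15 K, every species an ideal gas at 1 atm. This step's reaction energy is -12.7 kcal/mol in electronic energy and -10.1 kcal/mol in free energy: a correction of +2.6 kcal/mol. By itself the entropy term is +1.5 kcal/mol: no molecule is gained or lost, so little free motion is traded for vibration or back; zero-point energy and thermal enthalpy make up the other +1.1 kcal/mol of the correction. Over all 14,077 computed steps in which one molecule becomes another, whatever their class, none larger than 26 non-hydrogen atoms, around a median of 0.0 kcal/mol, four in five of the corrections lie from -1.7 kcal/mol to +2.8 kcal/mol; for a step whose class is not counted, that gives: the electronic reaction energy as it stands, margin 2.8 kcal/mol. For the 156 steps counted in this class alone the correction has a median of +1.4 kcal/mol and spans +0.5 kcal/mol to +2.4 kcal/mol in four cases of five; this step's own correction lies over that range. For a further step of the class: add 1.4 kcal/mol to its electronic reaction energy to obtain the one in free energy; margin 1.0 kcal/mol (how far that range reaches from its median); neither margin says how accurate a reaction energy is at this level: each measures the spread of the correction. On this step the coarser rule adds nothing: -12.7 kcal/mol against -10.1 kcal/mol computed, 2.6 kcal/mol apart, inside the coarser rule's margin of 2.8 kcal/mol. The class's rule, worked likewise: -12.7 kcal/mol plus 1.4 kcal/mol gives -11.3 kcal/mol, 1.2 kcal/mol from the computed -10.1 kcal/mol, outside the class's margin of 1.0 kcal/mol; the nearer estimate is the class's.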